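The bonds at stake in `CO[C@@:5]1(C(C)C)[CH:4]=[CH:3][C:6]1=O>>CO/[C:5](C(C)C)=[CH:4]\[CH:3]=[C:6]=O` are four: C6-C5, C6-C3, C4-C5 and C3-C4. C6-C5 breaks. C6-C3 rises to a double bond, C4-C5 rises to a double bond, and C3-C4 drops to a single bond. The reactant is a four-membered ring of carbon atoms. In that ring C5 carries the methoxy group and the isopropyl group, and C6 carries the carbonyl oxygen. On the right of the arrow the ring is gone: the four carbons form an open chain, C5 keeps both of its groups, and the oxygen stays on C6 at the end of the chain.

As drawn, from left to right, this step is an electrocyclic ring opening of a cyclobutenone to a vinylketene.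

The saddle point of this step and the minima on both sides were optimised at B3LYP-D3(BJ)/def2-SVP, and every other level named below is a single point on those structures. What barrier does each level assign to this one saddle point? What reaction energy does each level give for the two sides? How far does each barrier lie from the one at the geometry's own level? The discussion concerns these levels and this step alone, and it names none of the levels as right.

The level is B3LYP-D3(BJ)/def2-SVP in the gas phase and the energies are given in electronic energy, unless something else is named; a barrier is counted from the reactant at its lowest located minimum. The starting figure is a barrier of 32.1 kcal/mol in electronic energy above the reactant at its lowest located minimum at B3LYP-D3(BJ)/def2-SVP in the gas phase. A single point on the same structures yields a barrier of 32.1 kcal/mol in electronic energy above the reactant at its lowest located minimum at B3LYP-D3(BJ)/6-31G(d)//B3LYP-D3(BJ)/def2-SVP in the gas phase. The next level in that family yields a barrier of 30.8 kcal/mol in electronic energy above the reactant at its lowest located minimum at B3LYP-D3(BJ)/def2-TZVP//B3LYP-D3(BJ)/def2-SVP in the gas phase. Turning to a second family of levels, the calculation arrives at a barrier of 35.6 kcal/mol in electronic energy above the reactant at its lowest located minimum at M06-2X/6-311+G(d,p)//B3LYP-D3(BJ)/def2-SVP in the gas phase. The other member of that family comes to a barrier of 35.2 kcal/mol in electronic energy above the reactant at its lowest located minimum at M06-2X/def2-TZVP//B3LYP-D3(BJ)/def2-SVP in the gas phase. A third family, with one level, has a barrier of 36.6 kcal/mol in electronic energy above the reactant at its lowest located minimum at ωB97X-D/6-311+G(d,p)//B3LYP-D3(BJ)/def2-SVP in the gas phase.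

Now the reaction energies, taken in the same order of levels. The account of the two sides starts from a reaction energy in electronic energy between the separate, relaxed molecules of the two sides at B3LYP-D3(BJ)/def2-SVP in the gas phase that comes to -9.0 kcal/mol. Next stands a reaction energy in electronic energy between the separate, relaxed molecules of the two sides at B3LYP-D3(BJ)/6-31G(d)//B3LYP-D3(BJ)/def2-SVP in the gas phase that comes to -7.1 kcal/mol, and beside it a reaction energy in electronic energy between the separate, relaxed molecules of the two sides at B3LYP-D3(BJ)/def2-TZVP//B3LYP-D3(BJ)/def2-SVP in the gas phase that comes to -10.4 kcal/mol. The second family contributes a reaction energy in electronic energy between the separate, relaxed molecules of the two sides at M06-2X/6-311+G(d,p)//B3LYP-D3(BJ)/def2-SVP in the gas phase that comes to -6.6 kcal/mol, and also a reaction energy in electronic energy between the separate, relaxed molecules of the two sides at M06-2X/def2-TZVP//B3LYP-D3(BJ)/def2-SVP in the gas phase that comes to -7.8 kcal/mol. The third family has a reaction energy in electronic energy between the separate, relaxed molecules of the two sides at ωB97X-D/6-311+G(d,p)//B3LYP-D3(BJ)/def2-SVP in the gas phase that comes to -4.6 kcal/mol.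

That leaves the distance of each barrier from the geometry's own level. To begin, set against B3LYP-D3(BJ)/def2-SVP, B3LYP-D3(BJ)/6-31G(d)//B3LYP-D3(BJ)/def2-SVP moves the barrier, counted from the reactant at its lowest located minimum, by 0.0 kcal/mol, which counts as about the same, both in electronic energy in the gas phase. In the same family, set against B3LYP-D3(BJ)/def2-SVP, B3LYP-D3(BJ)/def2-TZVP//B3LYP-D3(BJ)/def2-SVP lowers the barrier, counted from the reactant at its lowest located minimum, by 1.3 kcal/mol, both in electronic energy in the gas phase. For the second family, set against B3LYP-D3(BJ)/def2-SVP, M06-2X/6-311+G(d,p)//B3LYP-D3(BJ)/def2-SVP raises the barrier, counted from the reactant at its lowest located minimum, by 3.5 kcal/mol, both in electronic energy in the gas phase. Its other member gives this account: set against B3LYP-D3(BJ)/def2-SVP, M06-2X/def2-TZVP//B3LYP-D3(BJ)/def2-SVP raises the barrier, counted from the reactant at its lowest located minimum, by 3.2 kcal/mol, both in electronic energy in the gas phase. For the third family, set against B3LYP-D3(BJ)/def2-SVP, ωB97X-D/6-311+G(d,p)//B3LYP-D3(BJ)/def2-SVP raises the barrier, counted from the reactant at its lowest located minimum, by 4.5 kcal/mol, both in electronic energy in the gas phase.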